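`[c:9]1([c:2](-[c:8]2[c:3](-[c:7]3[cH:10]cccc3)sc([n:4]2)NC(=O)c2ccc(cc2)S(=O)(N2CCCCC2)=O)[cH:6]c(C)cc1)[CH3:1]`

I start with the rings. A benzene ring carrying methyl groups is joined through C2-C8 to a five-membered ring of sulfur, nitrogen and carbon, and C3 of that ring holds a phenyl ring through C3-C7. The remaining ring carbon takes an amide leading to a further benzene ring, and that ring ends in a sulfonyl group on a six-membered saturated ring. Here is the drawing: `[c:9]1([c:2](-[c:8]2[c:3](-[c:7]3[cH:10]cccc3)sc([n:4]2)NC(=O)c2ccc(cc2)S(=O)(N2CCCCC2)=O)[cH:6]c(C)cc1)[CH3:1]`

I read the moving part off it: the bond C2-C8. The step is a rotation around the bond that joins two aromatic rings, by way of the flat form. I look at the neighbours of that bond. Around C2-C8, C6 bears a hydrogen, C9 bears a methyl group, N4 is bare and C3 bears an aryl ring. Both geometries and energies were produced by OrbMol v2, a neural network potential.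

The forecaster looked at the positions beside C2 and saw a methyl group on C9 and only H6 on C6. In the flat form that methyl sat beside N4, which had a lone pair and no hydrogen, and the forecaster judged this contact soft, perhaps even weakly attractive. The harder contact was placed on the other side, where H6 pressed toward C3 and its phenyl ring. The forecaster reasoned that this phenyl ring had to turn further toward perpendicular, letting H6 slide past C7. The five-membered ring splayed its outward bonds wider than a six-membered ring, which eased both contacts, and conjugation across C2-C8 lent the flat form some help. The barrier was therefore pictured as modest, above that of an unhindered biaryl and well below that of one substituted on both sides of the axis. At the start the forecaster pictured clearly twisted rings, pushed round by the methyl and the phenyl and held by some face-to-edge contact between the aryl rings.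

Now the calculation. Gas-phase electronic energy is meant, measured from the first minimum, where nothing else is named. The path crosses a saddle point 6.6 kcal/mol above the start in electronic energy and carries a barrier of 8.2 kcal/mol in free energy at 298 K, low modes treated after Grimme. A single starting conformer stands behind the barrier. I hold the forecast against that. For the barrier in electronic energy the guess stood at 4.5 kcal/mol, 2.1 kcal/mol too low.

I check the ends. The end lies at 0.1 kcal/mol in electronic energy against the start, which counts as level. The free energy of the step at 298 K comes to 0.4 kcal/mol.

Next comes the twist. The twist about C2-C8 passes from about 55° through 0° at the top to about 55°. For the twist at the start the forecast stood at 52°, about 3° too narrow. The torsion C9-C2-C8-C3 is 180° at the top.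

Now the contacts. At the top C9 faces N4 and C6 faces C3. Where C9 passes N4, the nearest approach is H1···N4 at 2.54 Å. Where C6 passes C3, H6···C7 closes to 2.25 Å at the top.

Then the bond itself. At the outset C2-C8 is 1.48 Å, at the top 1.49 Å, at the finish 1.48 Å.

I note where the numbers come from. The potential was built to copy ωB97M-V in def2-TZVPD. One last motion remains. A turn about C3-C7 comes with the motion. Only this passage was computed, not the one that brings C9 past C3.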